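Two bonds have to break in `COC(=O)[C:1]1=[C:4](c2ccco2)[CH2:8][O:5][C:9](=O)[CH2:7]1>>COC(=O)[C:1]([C:4](c1ccco1)=[CH2:8])=[CH2:7].O=[C:9]=[O:5]`: C7-C9 and C8-O5. Both sit in the six-membered ring of the starting material, `COC(=O)[C:1]1=[C:4](c2ccco2)[CH2:8][O:5][C:9](=O)[CH2:7]1`. Walk round that ring as on a drawing. C1 carries the methyl ester group and is double-bonded to C4, which carries the furan ring. From C4 the ring runs on to the methylene carbon C8, then to the ring oxygen O5, then to the carbonyl carbon C9, then to the methylene carbon C7, and back to C1. Cut C7-C9 and C8-O5 and the ring falls into two fragments. C9 leaves with O5 and its carbonyl oxygen as carbon dioxide, `O=[C:9]=[O:5]`, and O5-C9 rises to a double bond. The other fragment is the four-carbon chain C7, C1, C4, C8, and it has to end up as the diene `[CH2:7]=[C:1]([C:4](=[CH2:8])c1ccco1)C(=O)OC`. In that chain C7-C1 rises to a double bond, C4-C8 rises to a double bond, and C1-C4 drops to a single bond. Nothing new is joined: every other change happens between atoms that are already bonded. The ester group and the furan ring stand the same on both sides of the drawing.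

As drawn, from left to right, this step is a retro-hetero-Diels-Alder loss of carbon dioxide from a 3,6-dihydro-2-pyranone to a diene.

Two things are open on the drawing: in what order C7-C9 and C8-O5 go, and how much energy the step costs. Some ground rules for what comes: unless something else is named, an energy here is an electronic energy at B3LYP-D3(BJ)/def2-SVP in the gas phase, and a barrier is counted from the minimum at the reactant end of the path. Likewise, bond orders are Wiberg bond orders in the IAO basis.

Do C8-O5 and C7-C9 let go together, or does one bond go ahead of the other? Along the path C8-O5 changes before C7-C9. C8-O5 reaches half of its change at 42% of the stretch of the path in which the bonds change, and C7-C9 reaches half of its change at 59% of that stretch. The path has a single stage.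

Now look at C7-C9 and C8-O5 on the path: at 51% of the stretch of the path in which the bonds change the electronic energy at B3LYP-D3(BJ)/def2-SVP in the gas phase is 42.0 kcal/mol above the minimum at the reactant end of the path, with C7-C9 at 1.77 Å (bond order 0.61), C8-O5 at 2.16 Å (0.31).

How much energy does it take to pull C7-C9 and C8-O5 apart at the top of the path? The calculation gives a 42.1 kcal/mol barrier in electronic energy above the minimum at the reactant end of the path at B3LYP-D3(BJ)/def2-SVP in the gas phase. Beside it stands a 47.0 kcal/mol barrier in electronic energy above the minimum at the reactant end of the path at ωB97M-V/def2-TZVP//B3LYP-D3(BJ)/def2-SVP in the gas phase.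

Where does the transition state for breaking C7-C9 and C8-O5 lie? The transition state lies at 53% of the stretch of the path in which the bonds change, and judged by how far the bond changes have come, the transition state is central.

The same two pairs, C7 with C9 and C8 with O5, come next: at 73% of the stretch of the path in which the bonds change the electronic energy at B3LYP-D3(BJ)/def2-SVP in the gas phase is 35.2 kcal/mol above the minimum at the reactant end of the path, with C7-C9 at 2.03 Å (bond order 0.28), C8-O5 at 2.31 Å (0.09). At 73% of that stretch the path is not yet at its end: the energy there lies 39.7 kcal/mol above the minimum at the product end of the path. The step has a reaction energy in electronic energy between the minima at the two ends of the path at B3LYP-D3(BJ)/def2-SVP in the gas phase that comes to -4.5 kcal/mol.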